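`CCC/[C:2](C)=[S+:9]/[O-:1].FC(F)(F)[C:4]#[CH:6]>>CCC[C@:2]1(C)[S:9][O:1][C:4](C(F)(F)F)=[CH:6]1`

`CCC/[C:2](C)=[S+:9]/[O-:1].C[C:4]#[CH:6]>>CCC[C@:2]1(C)[S:9][O:1][C:4](C)=[CH:6]1`

The two reactions shown share their class: either one, taken from left to right as drawn, is a 1,3-dipolar cycloaddition of a sulfine (a thiocarbonyl oxide) to an alkyne.

The single change between the two structures is the group on C4: a trifluoromethyl group in the trifluoromethyl member, a methyl group in the methyl member. The left-hand side of each reaction holds two molecules. One is the sulfine, common to both members, in which C2 is doubly bonded to S9, S9 is bonded to O1, and the formal charges stand as plus on S9 and minus on O1. The other is a terminal alkyne, whose C6 bears hydrogen and whose C4 bears the changed group, with a triple bond joining the two carbons. The right-hand side of each reaction holds one uncharged molecule, with a ring of five atoms running C2, S9, O1, C4, C6 and back to C2. In both members, two bonds form: C2-C6 and O1-C4. C2-S9 drops to a single bond, and C6-C4 is a double bond on the right-hand side. No drawn connection between two atoms is gone altogether. The changed group sits directly on C4 on both sides, an atom whose bonds change; on the right-hand side, C4 is a ring atom joined to O1 and C6.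

A difference of 1.0 kcal/mol or less is too close to call; above that, the lower reaction energy is the more negative or less positive one; the same structures, those optimised in the gas phase, are used in both media; neither the kind of energy nor the level changes: each number is an electronic reaction energy at B3LYP-D3(BJ)/def2-SVP; either member's reaction energy is a difference between the separate, relaxed molecules of the two sides: right-hand side less left-hand side.

Taken in the gas phase, the reaction energy is -63.7 kcal/mol in the trifluoromethyl member's case and -59.8 kcal/mol in the methyl member's, so that the trifluoromethyl member lies 3.9 kcal/mol lower.

In a conductor-like polarizable continuum model of toluene the trifluoromethyl member shows a reaction energy of -61.1 kcal/mol, the methyl member one of -56.8 kcal/mol: a difference of 4.3 kcal/mol, and the trifluoromethyl member lies lower.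

The methyl member's reaction energy less the trifluoromethyl member's equals the energy of an exchange on paper, in which the methyl member's reaction runs forwards and the trifluoromethyl member's backwards.

From the gas phase to the conductor-like model of toluene, +2.6 kcal/mol is the shift of the trifluoromethyl member's reaction energy and +3.0 kcal/mol that of the methyl member's; the difference was +3.9 kcal/mol and becomes +4.3 kcal/mol: a change of 0.4 kcal/mol.

In this class, where 566 pairs of 461 reactions are counted, signs aside, the median is 2.5 kcal/mol for a reaction energy's shift and 0.3 kcal/mol for a difference's change, and 0.5 kcal/mol bounds the change in eight pairs out of ten; a lower member is named in the gas phase in 435 pairs; in the conductor-like model of toluene that member stays lower in 422, gives way in none, and the call is too close in 13; this pair is part of that count.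

In the case of one more pair from this class, carry the difference in the gas phase over unchanged; eight times out of ten the difference in the conductor-like model of toluene lies within 0.5 kcal/mol of that; the ranking is kept in 422 of 435 ranked pairs; one reaction energy alone shifts by 2.5 kcal/mol in the median, at least double the 0.3 kcal/mol of a difference; whether the continuum model is right in itself, these counts do not say.

This pair's own difference changes by 0.4 kcal/mol between the two settings, within the rule's 0.5 kcal/mol; in the gas phase as in the conductor-like model of toluene, the lower reaction energy belongs to the trifluoromethyl member.

How often such an estimate holds was counted on some computed cases of the class; for further cases it may hold less often.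

The def2-SVP basis is too small for the bonds of oxidised sulfur. The gas-phase reaction energies are better taken from ωB97M-V/def2-TZVP, which on the same geometries gives -52.7 kcal/mol for the trifluoromethyl member and -49.0 kcal/mol for the methyl member.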